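`FC(F)C[C:6]#[CH:8].Cl[B:1](Cl)[Cl:2]>>FC(F)C/[C:6](=[CH:8]/[B:1](Cl)Cl)[Cl:2]`

`FC[C:6]#[CH:8].Cl[B:1](Cl)[Cl:2]>>FC/[C:6](=[CH:8]/[B:1](Cl)Cl)[Cl:2]`

The pair shown is made of two reactions of a single class: each time, from left to right as drawn, a haloboration of an alkyne, boron and the halogen adding to one side over four centres.

One thing is swapped between the two drawings: the difluoromethyl member has a difluoromethyl group on the methylene carbon of the alkyne, and the fluoro member has a single fluorine atom at that position. On the left-hand side of each reaction stand two molecules: a terminal alkyne, with its triple bond between C6 and C8, and boron trichloride. On the right-hand side stands one molecule, an alkene with the chlorine atom Cl2 on C6 and a dichloroboryl group on C8. In both members the right-hand side has two bonds that the left-hand side lacks, C8-B1 and C6-Cl2. The B1-Cl2 bond is gone, and C8-C6, a triple bond on the left, is a double bond on the right. The methylene carbon is bonded to C6 on both sides, and the changed group is attached to that methylene carbon. The group therefore stands further off from the reacting atoms on each side: one carbon lies between it and C6, and two lie between it and C8.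

Two reaction energies within 1.0 kcal/mol of each other are too close to call; otherwise the more negative one is named as the lower; the level B3LYP-D3(BJ)/def2-SVP and electronic energy are common to the four reaction energies; the four numbers rest on the structures optimised in the gas phase; for both members the reaction energy is taken between the separate, relaxed molecules of the two sides, right-hand side less left-hand side.

In the gas phase the difluoromethyl member shows a reaction energy of -23.1 kcal/mol, the fluoro member one of -26.2 kcal/mol; the fluoro member's reaction energy is the lower of the two, by 3.1 kcal/mol.

The difluoromethyl member's reaction energy in a conductor-like polarizable continuum model of toluene amounts to -22.5 kcal/mol, the fluoro member's to -25.3 kcal/mol, so that the fluoro member lies 2.8 kcal/mol lower.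

Run the fluoro member's reaction forwards and the difluoromethyl member's backwards, on paper: the energy of that exchange is the fluoro member's reaction energy less the difluoromethyl member's.

The shifts from the gas phase to the conductor-like model of toluene are +0.6 kcal/mol (the difluoromethyl member) and +0.9 kcal/mol (the fluoro member); the difference between the two changes by 0.3 kcal/mol, from -3.1 kcal/mol to -2.8 kcal/mol.

Within the class (52 counted pairs from 61 reactions), 0.2 kcal/mol is the median size of a difference's change, 0.6 kcal/mol that of a reaction energy's shift; in eight pairs out of ten the change is 0.2 kcal/mol or less; for the 28 pairs that can be ranked in the gas phase, the ranking in the conductor-like model of toluene is the same in 26, reversed in none and too close to call in 2; this pair was itself counted for the class.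

In the case of one more pair from this class, estimate the difference in the conductor-like model of toluene by the one in the gas phase; eight times out of ten the two lie within 0.2 kcal/mol; the ranking is kept in 26 of 28 ranked pairs; for a single reaction energy the median shift is 0.6 kcal/mol: at least twice a difference's 0.2 kcal/mol; whether the continuum model is right in itself, these counts do not say.

This pair's own difference changes by 0.3 kcal/mol between the two settings, outside the rule's 0.2 kcal/mol; the ranking is the same both times: the fluoro member lies lower in the gas phase and in the conductor-like model of toluene.

How often such an estimate holds was counted on some computed cases of the class; for further cases it may hold less often.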